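`[H]/N=C1\[C-:3](C)[C@@H:8](C)[N+:1]1=C`

C3 carries a methyl group and a formal negative charge, C8 a methyl group and a hydrogen, and N1 a formal positive charge and a methylene end on a double bond, all as drawn in `[H]/N=C1\[C-:3](C)[C@@H:8](C)[N+:1]1=C>>[H]/N=C(\[C:3](C)=[CH:8]/C)[N:1]=C`.

What changes in this step is this: a carbon-nitrogen bond breaks and a carbon-carbon single bond becomes a double bond; the class of this step holds steps that start from one molecule, taken from a public data set and computed anew, that share one pattern of such changes with it. For the class it counts which bonds change and which of them share an atom, nothing else in the molecule; no member has more than 10 non-hydrogen atoms.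

The reactant is a four-membered ring of three carbons and one nitrogen. The one unlabelled ring atom is a carbon with an imine group outside the ring, and the imine nitrogen carries a hydrogen. That carbon is bonded to both C3 and N1. C8 is bonded to both of them as well, which puts the two charged atoms across the ring from each other. C8 is a stereocentre as drawn, and its bonds to C3 and N1 are the two that change. C8-N1 breaks, and the ring opens there. C3-C8 rises to a double bond. The product, `[H]/N=C([N:1]=C)\[C:3](C)=[CH:8]/C`, is an open chain with no formal charges. Its new alkene unit has a methyl group and the imine carbon on C3, and a methyl group and a hydrogen on C8. N1 now ends the other arm of the chain, bonded to the imine carbon and doubly bonded to its methylene carbon.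

Electronic energies in the gas phase, barriers from the minimum at the reactant end of the path; both levels on geometries from B3LYP-D3(BJ)/def2-SVP.

From B3LYP-D3(BJ)/def2-SVP to ωB97M-V/def2-TZVP this step's barrier goes from 15.5 kcal/mol to 16.3 kcal/mol: by +0.8 kcal/mol. Eight of ten of the 87 steps of its class computed alike show a move between +0.6 kcal/mol and +4.3 kcal/mol, with a median of +2.2 kcal/mol: this step lies inside that span. Take the barrier at B3LYP-D3(BJ)/def2-SVP of a next step computed alike and add the median of its class; the barrier at ωB97M-V/def2-TZVP should lie within 2.1 kcal/mol of that: of the steps counted, eight of ten or more bear that out. 0.8 kcal/mol is this step's miss with nothing added, 1.4 kcal/mol its miss with the median added (15.5 kcal/mol gives 17.7 kcal/mol, against 16.3 kcal/mol at ωB97M-V/def2-TZVP); the second is within the allowance; here the barrier at B3LYP-D3(BJ)/def2-SVP taken as it is lies nearer than the sum. This step is one of the 87 steps counted.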